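What sits on the reacting atoms in `CC[CH:6]=[N+:7]=[N-:2].NC(=O)[CH:9]=[CH2:1]>>CC[C@@H:6]1[N:7]=[N:2][CH2:1][C@@H:9]1C(N)=O`? In the diazo compound, C6 carries an ethyl group and one hydrogen and is doubly bonded to N7. N7 bears the formal positive charge, and the terminal atom N2 bears the formal negative charge and no substituent. In the other molecule, C9 carries a primary amide group and one hydrogen, and C1 is a methylene end, doubly bonded to C9.

Which atoms meet? The labels pair C6 with C9 and N2 with C1, so two bonds form. C6-C9 joins the two substituted carbons, and N2-C1 joins the terminal nitrogen to the methylene end. Each end of the diazo chain thus meets one end of the carbon-carbon double bond.

What becomes of the old bonds? C6-N7 drops to a single bond, and C9-C1 drops to a single bond. N7-N2 is drawn as a double bond on both sides of the arrow. The formal charges on N7 and N2 are absent from the product as drawn.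

What does the product look like? C6, N7, N2, C1 and C9 close a five-membered ring, and the nitrogen pair keeps its double bond inside that ring. C1 is now a ring methylene between N2 and C9. The ethyl group on C6 and the amide group on C9 stand on neighbouring ring carbons, and each of these two carbons is drawn with a defined configuration.

What does the saddle point look like? At the transition state the reacting atoms form a ring of five atoms, and the amide's carbonyl group is s-trans to the reacting C9-C1 double bond.

How high is the barrier of this step? Energies are electronic, at B3LYP-D3(BJ)/def2-SVP; the barrier is counted from the complex of the two partners; each number in a solvent rests on single points at the gas-phase geometries and is set against the gas phase; 0.5 kcal/mol or less counts as about the same. The calculation gives a barrier of 13.2 kcal/mol in the gas phase.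

In acetonitrile the conductor-like model lowers the barrier by 1.0 kcal/mol and SMD lowers it by 0.9 kcal/mol. In toluene the conductor-like model lowers the barrier by 0.5 kcal/mol and SMD lowers it by 0.3 kcal/mol: both count as about the same as in the gas phase. In the conductor-like model the barrier comes out about the same in acetonitrile and in toluene: 0.5 kcal/mol apart.

The charges are IAO charges. The labelled atoms are C6, N7 and N2 of the diazo compound and C9 and C1 of the amide's carbon-carbon double bond: C6-C9 and N2-C1 form at them, and C6-N7 and C9-C1 drop to single bonds. At the transition state the labelled atoms bear 0.24 e less charge, signs aside, than at the reactant end of the path. Of every 100 steps computed alike whose labelled atoms bear over 0.10 e less charge, signs aside, at the transition state, acetonitrile in the conductor-like model lowers the barrier in 31, leaves it about the same in 36 and raises it in 33: this step is one of the 31 with the lower barrier; in SMD acetonitrile lowers this step's barrier.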